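Let me read the chain atom by atom. On the left stands `COC[C:9]#[N+:1][N-:2][C:4](OC)=[CH2:5]`. C9 carries a methoxymethyl group. C9 is tied to N1 by a triple bond, and N1 wears the formal plus charge. N2 stands next to N1 and wears the formal minus charge. N2 is bonded to C4, and no hydrogen sits on N2. C4 carries a methoxy group and no hydrogen. C5 is a bare methylene end, double-bonded to C4. That gives me five labelled atoms in a row: C9, N1, N2, C4, C5. Both ends of the row are carbon. The oxygen atoms carry no labels, so I leave them out of my bond count.

On the right stands `COC[C:9]1=[N:1][N:2]=[C:4](OC)[CH2:5]1`. The formal charges are gone. The molecule as drawn holds a five-membered ring. Its members are C9, N1, N2, C4 and C5. C9 and C5 are joined now, so C9-C5 is the one bond that forms. Nothing breaks. C4-C5 drops to a single bond. N2-C4 rises to a double bond. C9-N1 is drawn triple on the left and double on the right. C5 keeps its two hydrogens. C9 keeps its methoxymethyl group, and C4 keeps its methoxy group.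

As drawn, from left to right, this step is a 1,5-electrocyclisation of an N-vinyl nitrile imine.

That settles the drawing. Now I need numbers, and I fix their terms: the setting, unless another is named: electronic energy, B3LYP-D3(BJ)/def2-SVP, the gas phase, with a barrier measured from the minimum at the reactant end of the path. The bond orders are of Wiberg's kind, in the IAO basis.

I watch C9-C5, the bond that closes the ring. 24% of the way along the stretch of the path in which the bonds change, the electronic energy at B3LYP-D3(BJ)/def2-SVP in the gas phase lies 12.4 kcal/mol above the minimum at the reactant end of the path; C9-C5 measures 2.49 Å (bond order 0.27).

Where does the transition state lie? The transition state lies at 26% of the stretch of the path in which the bonds change.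

How high is the barrier? The calculation finds a barrier that comes to 12.5 kcal/mol in electronic energy above the minimum at the reactant end of the path at B3LYP-D3(BJ)/def2-SVP in the gas phase. Beside it stands a barrier that comes to 10.4 kcal/mol in electronic energy above the minimum at the reactant end of the path at ωB97M-V/def2-TZVP//B3LYP-D3(BJ)/def2-SVP in the gas phase.

How far has C9-C5 come at the transition state? At the transition state the forming bond stands at 22% of its change in bond order; under 40% counts as early and over 60% as late, so it is early; the per cent of the stretch measures something else, the place on the way. The path runs in one stage.

I stay with C9-C5. 99% of the way along the stretch of the path in which the bonds change, the electronic energy at B3LYP-D3(BJ)/def2-SVP in the gas phase lies 31.6 kcal/mol below the minimum at the reactant end of the path; C9-C5 measures 1.65 Å (bond order 0.95). At 99% of that stretch the path is not yet at its end: the energy there lies 13.9 kcal/mol above the minimum at the product end of the path. The whole step has a reaction energy of -45.5 kcal/mol in electronic energy between the minima at the two ends of the path at B3LYP-D3(BJ)/def2-SVP in the gas phase. This step's reaction energy is better taken from ωB97M-V/def2-TZVP, which on the same geometries gives -56.6 kcal/mol.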